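Start with the bonds to be made and broken, which the atom labels of this scheme pick out: `C[n:1]1[n:2][n:6][c:4](-c2ccc(-c3ccccc3)o2)[n:7]1>>C[N-:1][N+:7]#[C:4]c1ccc(-c2ccccc2)o1.[N:2]#[N:6]`. As a starting material this is a tetrazole, a five-membered ring of four nitrogens and one carbon. Going round it by label, N1 is joined to N2 and N7, N2 is joined to N6, and N6 and N7 are both joined to C4. N1, one end of a bond that has to go, carries the methyl group. C4, one end of the other such bond, carries a furan ring through the furan carbon next to the oxygen, and the furan carbon on the far side of that oxygen carries a phenyl ring. N2, N6 and N7 carry nothing beyond their ring bonds. In the reaction C4-N6 breaks and N1-N2 breaks, and no bond forms between atoms that started apart. N2 and N6 leave the ring as a pair and come off as dinitrogen, a small gas molecule with a triple bond between them. What remains is an open chain, a nitrile imine: C4 now has a triple bond to N7, N7 bears a formal positive charge, and N1 bears a formal negative charge.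

48 reactions that we have computed ourselves make up a card (the numbers of one class's reactions, counted together) of this reaction's class: each is, as drawn, a loss of dinitrogen from a 2-substituted tetrazole to a nitrile imine; without exception they start from a 2-methyltetrazole whose position 5 bears a furan-2-yl ring with a group at its own position 5. The level is ωB97M-V/def2-TZVP//B3LYP-D3(BJ)/def2-SVP in the gas phase, the energies are electronic, and a barrier counts from the minimum at the reactant end of the path. Half of the card's barriers lie under 51.4 kcal/mol, half over it; the middle eight tenths reach from 50.6 kcal/mol to 52.1 kcal/mol. With each member left out in turn, the median of the others misses its barrier by 0.5 kcal/mol on the mean and comes within two kcal/mol for 100% of them. For this reaction, left out of the count, the card says 51.4 kcal/mol. The calculation on this reaction itself puts the barrier at 51.3 kcal/mol. Among the card's barriers this one lies inside the span that holds eight of ten. At 0.1 kcal/mol too high, the estimate's miss is smaller than the card's mean error of 0.5 kcal/mol. At the saddle point, C4-N6 spans 1.80 Å to 1.81 Å over the card's middle eight tenths, is estimated at 1.81 Å and calculated at 1.81 Å; N1-N2 spans 2.07 Å to 2.13 Å over the card's middle eight tenths, is estimated at 2.10 Å and calculated at 2.10 Å.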